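Which bonds does the step `[cH:7]1[cH:5][n:1][n:8][cH:6][n:2]1.CC(C)[C:9](C)=[CH2:10]>>CC(C)[C@@:9]1(C)[C@H:6]2[N:8]=[N:1][C@H:5]([CH:7]=[N:2]2)[CH2:10]1` form, and which bonds change their order?

As drawn, from left to right, this step is a Diels-Alder reaction of an azine with an alkene or allene.

The reacting carbons of the azine, C5 and C6, each bear one hydrogen and no other group. On the alkene `[CH2:10]=[C:9](C)C(C)C`, C10 is a methylene end, and C9 bears a methyl group and an isopropyl group. The azine `[cH:7]1[cH:5][n:1][n:8][cH:6][n:2]1` is a six-membered ring of three carbons and three nitrogens. C5 and C6 stand opposite each other in that ring.

Two bonds are new on the product side. C5-C10 forms between the methylene end and the azine, and C6-C9 forms between the carbon bearing the two alkyl groups and the azine. No bond between two atoms breaks as drawn. C10-C9 drops to a single bond. In the azine ring, C5-N1, N8-C6, C7-C5 and C6-N2 each drop to a single bond. N1-N8 rises to a double bond, and C7-N2 rises to a double bond.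

The product `CC(C)[C@:9]1(C)[CH2:10][C@H:5]2[CH:7]=[N:2][C@@H:6]1[N:8]=[N:1]2` is one bicyclic molecule with C5 and C6 as its bridgeheads, linked by three bridges of two atoms each: N1-N8, C7-N2 and C10-C9. Three stereocentres stand in it as drawn, at C5, C6 and C9.

The class is one in which two molecules become one; each reaction energy is the difference between the separate, relaxed molecules of the two sides: what the product side has, less what the reactant side has; geometries, harmonic frequencies and energies are all computed at B3LYP-D3(BJ)/def2-SVP in the gas phase; each species counts as an ideal gas at 1 atm, 298.15 K. The electronic reaction energy of this step, -13.1 kcal/mol, becomes 6.5 kcal/mol in free energy: the correction amounts to +19.6 kcal/mol. By itself the entropy term is +16.5 kcal/mol: of two molecules' translation and rotation only one molecule's is left in the product; the remaining +3.1 kcal/mol of the correction comes from zero-point energy and thermal enthalpy. Class aside, over 22,021 computed steps in which two molecules become one, none larger than 28 non-hydrogen atoms, the middle one of the corrections is +18.1 kcal/mol; four in five stay between +16.1 kcal/mol and +19.7 kcal/mol; for a step whose class is not counted, that gives: electronic reaction energy plus 18.1 kcal/mol, margin 2.0 kcal/mol. That margin comes from the classes counted, most of them cycloadditions, and does not hold for every class: many steps that join two molecules add only about 15 kcal/mol. The 586 steps counted for this class have their median correction at +18.7 kcal/mol, and four in five of the corrections lie between +17.4 kcal/mol and +20.2 kcal/mol; this step's own correction lies inside that range. Knowing the class sharpens the estimate: add 18.7 kcal/mol to the electronic reaction energy of a further step to reach the one in free energy, margin 1.5 kcal/mol (how far that range reaches from its median); it is the correction's spread that the margin measures: how accurate the reaction energy is at this level is another matter. On this step, by the count of molecules alone, -13.1 kcal/mol plus 18.1 kcal/mol gives 5.0 kcal/mol, 1.5 kcal/mol from the computed 6.5 kcal/mol: inside the count's margin of 2.0 kcal/mol. The class's rule, worked likewise: -13.1 kcal/mol plus 18.7 kcal/mol gives 5.6 kcal/mol, 0.9 kcal/mol from the computed 6.5 kcal/mol, inside the class's margin of 1.5 kcal/mol; of the two the class's rule lands nearer.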